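`C[C:5]1=[C:6](C)[C@@H:3](c2cccnc2)[C:1]1=O`

Which bonds have to be made and broken? C1-C3 breaks, and it is the one bond that does. Between atoms that stand apart in the reactant, no new link appears. Here is the reaction: `C[C:5]1=[C:6](C)[C@@H:3](c2cccnc2)[C:1]1=O>>C[C:5](/[C:6](C)=[CH:3]/c1cccnc1)=[C:1]=O`. As drawn, from left to right, this step is an electrocyclic ring opening of a cyclobutenone to a vinylketene.

Start with the left-hand side, `C[C:5]1=[C:6](C)[C@@H:3](c2cccnc2)[C:1]1=O`. What do you see? You see a four-membered ring of carbon atoms, with a ketone and one double bond in it. Now put the labels on that ring. C1 is the carbonyl carbon: it carries the oxygen and is bonded to C3 and C5. C5 and C6 share the double bond of the ring, and each of them bears a methyl group. C3 lies between C6 and C1. What sits on C3? It bears one hydrogen and a pyridine ring, attached through the ring carbon beta to the nitrogen, and it is the one stereocentre of the molecule.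

Which bond is lost? C1-C3 breaks, and that opens the ring. What becomes of the other three? C5-C6 drops to a single bond, while C1-C5 rises to a double bond and C6-C3 rises to a double bond.

Now read the right-hand side, `C[C:5](=[C:1]=O)/[C:6](C)=[CH:3]/c1cccnc1`. You have an open chain, and its new feature at one end is the ketene unit: C1 bears the oxygen and C5, with a double bond to each, and C5 also bears its methyl group. At the other end, C3 now bears its hydrogen and the pyridine ring on a double bond to C6, and the drawing places the pyridine ring trans to C5 across that bond.

Counted from the minimum at the reactant end of the path; in this class one molecule passes through the saddle point; all at B3LYP-D3(BJ)/def2-SVP in the gas phase, the geometries and harmonic frequencies too. Zero-point energy is what a molecule's vibrations keep at absolute zero; a barrier takes in its change from starting point to saddle point. The barrier goes from 22.7 kcal/mol in electronic energy to 21.1 kcal/mol with zero-point energy: by -1.6 kcal/mol. 96 reactions counted for the class: a median correction of -1.6 kcal/mol, four in five between -1.8 kcal/mol and -1.4 kcal/mol. A margin of 0.2 kcal/mol around the electronic barrier less 1.6 kcal/mol took in at least four in five of these reactions: keep it for a further reaction. 22.7 kcal/mol less 1.6 kcal/mol leaves 21.1 kcal/mol; computed: 21.1 kcal/mol; the gap, 0.0 kcal/mol, lies inside the margin.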